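`c1cc([C:3]2(c3ccoc3)[N:7]=[N:1][CH2:6][S:4]2)co1`

Look at the ring carbons as drawn. C3 carries two furyl groups and is bonded to S4 and N7. C6 is a bare methylene between S4 and N1, and N1 and N7 are joined by a double bond. The reactant therefore has a five-membered ring holding one sulfur, two nitrogens and two carbons. The step as drawn is `c1cc([C:3]2(c3ccoc3)[N:7]=[N:1][CH2:6][S:4]2)co1>>c1cc([C-:3](c2ccoc2)[S+:4]=[CH2:6])co1.[N:7]#[N:1]`. The step drawn here, read from left to right, is a loss of dinitrogen from a 2,5-dihydro-1,3,4-thiadiazole to a reactive thiocarbonyl ylide, which goes on to a thiirane in the Barton-Kellogg olefination.

Two bonds break, C6-N1 and N7-C3, and N1 and N7 leave as dinitrogen. C6-S4 rises to a double bond, and the remaining three-atom unit is drawn with a positive charge on S4 and a negative charge on C3.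

From these structures alone, a forecaster would have to work out how the step runs. The forecaster judged that the barrier should sit near those of other cyclic azo compounds that lose dinitrogen on heating and leave a stabilized fragment. The forecaster expected N7-C3 to stretch first because the two furyl groups on C3 should spread out the negative charge building there. It reasoned that the bare methylene C6 would have little to stabilize a charge. The forecaster reasoned that the step would be exothermic and that the azo unit already carried part of the new triple bond, so it judged that the transition state would be central. It pictured no intermediate, and it concluded that the second bond would break in the same continuous descent.

Now for the calculation. Energies are given in electronic energy at B3LYP-D3(BJ)/def2-SVP in the gas phase, unless something else is named, and a barrier is counted from the minimum at the reactant end of the path. By bond order is meant the Wiberg bond order in the IAO basis.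

The two bonds to watch are C6-N1 and N7-C3, and at 3% of the stretch of the path in which the bonds change the electronic energy at B3LYP-D3(BJ)/def2-SVP in the gas phase is 4.0 kcal/mol above the minimum at the reactant end of the path, with C6-N1 at 1.48 Å (bond order 0.99), N7-C3 at 1.66 Å (0.82).

Where does the transition state lie? The transition state comes at 46% of the stretch of the path in which the bonds change. The blind forecast that the transition state would be central holds: judged by how far the bond changes have come at the transition state, 54% on average (under 40% early, over 60% late), the transition state is central; the per cent of the stretch says where it lies on the way, which is another measure.

For the height of the transition state, the calculation gives a barrier of 24.9 kcal/mol in electronic energy above the minimum at the reactant end of the path at ωB97M-V/def2-TZVP//B3LYP-D3(BJ)/def2-SVP in the gas phase. The path's own profile has a barrier of 19.2 kcal/mol in electronic energy above the minimum at the reactant end of the path at B3LYP-D3(BJ)/def2-SVP in the gas phase. The blind forecast of 28.0 kcal/mol for the barrier in electronic energy above the minimum at the reactant end of the path at B3LYP-D3(BJ)/def2-SVP in the gas phase was 8.8 kcal/mol too high.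

Do C6-N1 and N7-C3 change one after the other? The blind forecast that N7-C3 would change before C6-N1 along the path has the numbers leaning its way: they put N7-C3 ahead, though not by enough on every measure for a firm call. As for the shape of the path, the forecast that the path would run in one stage holds: along the path the bonds change in one stage.

Reading the same two bonds, C6-N1 and N7-C3, once more, at 49% of the stretch of the path in which the bonds change the electronic energy at B3LYP-D3(BJ)/def2-SVP in the gas phase is 19.0 kcal/mol above the minimum at the reactant end of the path, with C6-N1 at 1.94 Å (bond order 0.48), N7-C3 at 2.18 Å (0.33). The point at 49% of that stretch is not the path's end: its energy stands 21.0 kcal/mol above the minimum at the product end of the path. The calculation gives a -2.0 kcal/mol reaction energy in electronic energy between the minima at the two ends of the path at B3LYP-D3(BJ)/def2-SVP in the gas phase.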